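What changes in `Brc1c2C(=O)C(N(C[N:7]3CCCCC3)c2ccc1)=O.C[CH2:8][Br:9]>>c12c(cccc2Br)N(C[N+:7]2(CCCCC2)[CH2:8]C)C(=O)C1=O.[Br-:9]` when I swap the bromoethane for allyl bromide? Each step is a displacement of halide from an alkyl halide by a tertiary amine.

Begin with the bonds: N7-C8 forms and C8-Br9 breaks, with either partner. In the substrate, `C1(=O)C(c2c(Br)cccc2N1C[N:7]1CCCCC1)=O`, N7 is the nitrogen of the piperidine ring, and a methylene links it to the nitrogen of the dione ring. In the product N7 has four carbon neighbours and a positive charge, and Br9 is bromide.

Now look at the partner. In the bromoethane, `C[CH2:8][Br:9]`, C8 bears Br9 and a methyl group. In the allyl bromide, `C=C[CH2:8][Br:9]`, C8 bears Br9 and a vinyl group, with a carbon-carbon double bond right next to the reacting carbon. That is the one change in the drawings. It stands on C8, the atom shared by both changing bonds, and the substrate is identical in the two members.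

This leaves a few questions open. How high is the barrier with each partner? At the saddle point, how long is C8-Br9 with each partner, and how long is N7-C8?

Take the energies now, and note that barriers start from the complex of the two partners, in gas-phase electronic energy, except where stated. The source of structures and energies is OrbMol v2, a neural network potential. In the calculation, from the bromoethane member to the allyl bromide member the barrier goes down by 5.7 kcal/mol, from 33.8 kcal/mol to 28.1 kcal/mol. The path was followed from one initial conformer.

Next, set the two transition states side by side. The double bond stands beside C8, and Br9 is the atom departing from that carbon, so look at that bond now. Here, C8-Br9 at the transition state of the allyl bromide member, 2.57 Å, is longer than that bond at the transition state of the bromoethane member, 2.53 Å. Then comes the bond that N7 makes to the same carbon: N7-C8 at the transition state of the bromoethane member, 1.99 Å, and that bond at the transition state of the allyl bromide member, 2.01 Å, are about the same. The potential imitates ωB97M-V with def2-TZVPD.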